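The starting structure is a cyclic sulfone with a five-membered ring: `C[C@:9]1(C2CCC2)[CH:6]=[CH:4][CH2:8][S:3]1(=O)=O`. Its sulfur, S3, bears two oxygens and joins two carbons of different kinds. C8 is a methylene end, bonded to S3 and C4 and otherwise carrying only its two hydrogens. C9 is a quaternary stereocentre: besides its ring bonds to S3 and C6 it bears a methyl group and a cyclobutyl group. Between these two carbons lie C6 and C4, each with one hydrogen and joined by the ring's one double bond.

The drawn products show which bonds are at stake. C9-S3 breaks and C8-S3 breaks, and one molecule becomes two, with sulfur dioxide, `O=S=O`, leaving. The four ring carbons that remain form a diene: C9-C6 rises to a double bond, C4-C8 rises to a double bond and C6-C4 drops to a single bond. The stereocentre at C9 is gone, and in its place stands a doubly bonded carbon.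

Both paths make this same list of changes, atom for atom. They go by the names of their products. The E-alkene path ends at the diene `[CH2:8]=[CH:4]/[CH:6]=[C:9](\C)C1CCC1`, and the Z-alkene path ends at the diene `[CH2:8]=[CH:4]/[CH:6]=[C:9](/C)C1CCC1`. In the E-alkene product the methyl group stands on the same side of C9-C6 as C4; in the Z-alkene product the cyclobutyl group stands there. The methyl and cyclobutyl groups take no part in the bond changes themselves.

The forecaster pictured the two ring carbons turning as the ring opens. It reasoned that only the sense of turning at C9 would separate the paths. It reasoned that one group on C9 would have to turn inward toward the hydrogen on C4 (a mistake, since the inward group turns toward a hydrogen on C8), while the other would turn outward. The forecaster judged that the two groups would differ little as alkyl donors. From its picture of the turning, the forecaster argued that a cyclobutyl group would take up more room near C4 than a methyl group. The forecaster expected that the E-alkene path would have the lower barrier, with the cyclobutyl group turned outward. It also guessed a size for the gap between the two barriers.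

Barriers are counted from the reactant at its lowest located minimum; unless something else is named they are given in electronic energy, in the gas phase, at ωB97M-V/def2-TZVP//B3LYP-D3(BJ)/def2-SVP. On the order of the two barriers, the blind forecast that the E-alkene path would have the lower barrier holds: the barrier in electronic energy above the reactant at its lowest located minimum at ωB97M-V/def2-TZVP//B3LYP-D3(BJ)/def2-SVP in the gas phase on the Z-alkene path, 37.3 kcal/mol, is higher than that on the E-alkene path, 35.3 kcal/mol. The blind forecast of 2.5 kcal/mol for the gap by which the E-alkene path would lie below the other, both barriers taken in electronic energy above the reactant at its lowest located minimum at ωB97M-V/def2-TZVP//B3LYP-D3(BJ)/def2-SVP in the gas phase, came out 0.5 kcal/mol too large, which counts as a hit.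

What do the two transition states look like? Bond orders are Wiberg bond orders in the IAO basis, at B3LYP-D3(BJ)/def2-SVP. The transition state is central in both paths. The distances to look at are those from S3 to its two carbons. C8-S3 at the E-alkene transition state, 2.28 Å, is shorter than C9-S3, 2.45 Å, and C8-S3 at the Z-alkene transition state, 2.27 Å, is shorter than C9-S3, 2.46 Å.

On the fork itself, the E-alkene path is favoured over the Z-alkene path, of the paths computed: the barrier in electronic energy above the reactant at its lowest located minimum at ωB97M-V/def2-TZVP//B3LYP-D3(BJ)/def2-SVP in the gas phase of the E-alkene path lies 2.0 kcal/mol below that of the Z-alkene path.

Set against each other, the two saddle points can be compared bond by bond. The two paths are about the same in the C9-S3 distance, the C8-S3 distance, the share of its change in bond order that C9-S3 has made and the share of its change in bond order that C8-S3 has made, all at the transition state.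

Beyond the saddle points lie the separated products of each path. The reaction energy in electronic energy between the separate, relaxed molecules of the two sides at ωB97M-V/def2-TZVP//B3LYP-D3(BJ)/def2-SVP in the gas phase on the Z-alkene path, 19.1 kcal/mol, is higher than that on the E-alkene path, 18.0 kcal/mol.

One further pair of barriers comes from the method used for the geometries. The barrier in electronic energy above the reactant at its lowest located minimum at B3LYP-D3(BJ)/def2-SVP in the gas phase on the E-alkene path, 20.5 kcal/mol, is lower than that on the Z-alkene path, 23.1 kcal/mol.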